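Here is the reaction as drawn, and you can read the groups around its reacting atoms straight off it: `C[C:2](=O)[N:5](C)/[C:9](C)=[N:4]/c1ccco1>>C[C:2](=O)[N:4](c1ccco1)/[C:9](C)=[N:5]/C`. As drawn, from left to right, this step is a 1,3-shift of an acyl group between the two nitrogens of an amidine.

What sits on the reacting atoms of the reactant? Start with C2, which you will recognise as the carbonyl carbon of an acetyl group: it carries a methyl group, a doubly bonded oxygen and a single bond to N5. And N5? It has three single bonds, one to C2, one to a methyl group and one to C9. C9 is the carbon between the two nitrogens. It bears a methyl group of its own, and it holds N4 through a double bond. N4 has two neighbours, C9 and a furan ring, attached through the ring carbon next to the ring oxygen. That ring is five-membered, with four carbons and one oxygen.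

So you are looking at a chain of three atoms, N5, C9 and N4, with the acetyl group on one end. Left and right of the arrow stand the same atoms: one molecule goes in, one isomer comes out.

Which bonds change? There are four of them, all among C2, N4, N5 and C9. C2-N4 forms. C2-N5 breaks. N5-C9 rises to a double bond. C9-N4 drops to a single bond. The furan ring, the three methyl groups and the carbon-oxygen double bond of the acetyl group keep their bonds as drawn.

What is new in the product? N4 bears the acetyl group and the furan ring beside its single bond to C9, and N5 bears its methyl group and a double bond to C9.

B3LYP-D3(BJ)/def2-SVP for energies, geometries and harmonic frequencies alike, an ideal gas at 298.15 K and 1 atm; in this class one molecule passes through the saddle point, and barriers count from the reactant at its lowest located minimum.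

Added here are the changes in zero-point energy and thermal enthalpy and the entropy term, which is minus the temperature times the change in entropy.

A correction of -2.0 kcal/mol leads from 31.9 kcal/mol in electronic energy to 29.9 kcal/mol in free energy.

By itself the entropy term is -0.1 kcal/mol: on one molecule's way to the saddle point, translation and nearly all rotation stay as they were.

59 reactions of the class are counted: their median correction is -1.3 kcal/mol, and four of five run from -2.1 kcal/mol to -0.5 kcal/mol; here it lies inside that range.

For a further reaction of the class: its electronic barrier less 1.3 kcal/mol, margin 0.8 kcal/mol: enough in at least four of five counted reactions.

What the median correction gives here, 30.6 kcal/mol, misses the computed 29.9 kcal/mol by 0.7 kcal/mol: inside the margin.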